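How high is the barrier of this ring closure, and how far does the number differ from one level of theory to another?

Start with the structures as drawn: `COC(=O)C[C:5](COC/[CH:9]=[CH:3]/[CH:1]=[CH2:4])=[CH2:6]>>COC(=O)C[C@@:5]12COC[C@@H:9]1[CH:3]=[CH:1][CH2:4][CH2:6]2`. On the left, C5 is an alkene carbon with C6 as its methylene end. It carries two chains: a single methylene leads from it to the ester group, and the other chain runs through an ether oxygen to C9. C9 opens a chain of four carbons, C9, C3, C1 and C4, with C4 as the methylene end of that chain. The drawing names the two new bonds: C4-C6 forms, and C9-C5 forms. The right-hand side has a six-membered ring of C5, C9, C3, C1, C4 and C6, and a five-membered ring holding the oxygen. C1-C3 rises to a double bond. C4-C1 drops to a single bond, C3-C9 drops to a single bond, and C6-C5 drops to a single bond.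

As drawn, from left to right, this step is an intramolecular Diels-Alder reaction.

The saddle point and the minima on both sides were optimised at B3LYP-D3(BJ)/def2-SVP, and every other level here is a single point on those structures. The transition state is cis: the two rings meet at a reacting carbon-carbon bond, and the two atoms on its carbons that lie in neither ring are on the same side of that bond. Two questions stay open. How high is the saddle point above the reactant? What energy lies between the two sides of the step?

Unless something else is named, an energy here is an electronic energy at B3LYP-D3(BJ)/def2-SVP in the gas phase, and a barrier is counted from the reactant at its lowest located minimum. Beginning with the level that produced the geometry, the calculation finds a 23.6 kcal/mol barrier in electronic energy above the reactant at its lowest located minimum at B3LYP-D3(BJ)/def2-SVP in the gas phase. Between the two sides of the step stands a reaction energy of -33.8 kcal/mol in electronic energy between the separate, relaxed molecules of the two sides at B3LYP-D3(BJ)/def2-SVP in the gas phase.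

Now keep every structure and take the single points, one name at a time. The first of them gives the step a 26.4 kcal/mol barrier in electronic energy above the reactant at its lowest located minimum at M06-2X/6-311+G(d,p)//B3LYP-D3(BJ)/def2-SVP in the gas phase. Set against B3LYP-D3(BJ)/def2-SVP, M06-2X/6-311+G(d,p)//B3LYP-D3(BJ)/def2-SVP raises the barrier, counted from the reactant at its lowest located minimum, by 2.8 kcal/mol, both in electronic energy in the gas phase. For the two sides of the step, the same single points give a reaction energy of -36.4 kcal/mol in electronic energy between the separate, relaxed molecules of the two sides at M06-2X/6-311+G(d,p)//B3LYP-D3(BJ)/def2-SVP in the gas phase.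

The remaining name on these structures gives the step a 20.8 kcal/mol barrier in electronic energy above the reactant at its lowest located minimum at PBE0-D3(BJ)/def2-SVP//B3LYP-D3(BJ)/def2-SVP in the gas phase. Set against B3LYP-D3(BJ)/def2-SVP, PBE0-D3(BJ)/def2-SVP//B3LYP-D3(BJ)/def2-SVP lowers the barrier, counted from the reactant at its lowest located minimum, by 2.8 kcal/mol, both in electronic energy in the gas phase. Across the two sides of the step, the last entry is a reaction energy of -45.1 kcal/mol in electronic energy between the separate, relaxed molecules of the two sides at PBE0-D3(BJ)/def2-SVP//B3LYP-D3(BJ)/def2-SVP in the gas phase.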